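At what point of its path does the saddle point of the step `CCC(=O)[C:6](=[O:3])[CH2:1][SiH:7](C)C>>CCC(=O)[C:6]([O:3][SiH:7](C)C)=[CH2:1]` lie, and where does that point stand among the steps of its class?

The bond to be made is Si7-O3, and the bond to be broken is Si7-C1. As drawn, from left to right, this step is a 1,3-shift of a silyl group from carbon to oxygen.

The reactant `CCC(=O)[C:6](=[O:3])[CH2:1][SiH:7](C)C` is a diketone whose two carbonyl groups sit on adjacent carbons. One of these is the carbonyl group at C6, with O3 as its oxygen. The other belongs to a propanoyl group, which stands directly on C6 and is drawn alike on both sides of the arrow. C6 therefore has three neighbours in the reactant: O3, C1 and the carbonyl carbon of the propanoyl group. C1 is a methylene carbon with two hydrogens, and it links C6 to silicon. Si7 has four neighbours there: C1, one hydrogen and two methyl groups. O3 is bonded to C6 alone and carries no group.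

The product `[CH2:1]=[C:6]([O:3][SiH:7](C)C)C(=O)CC` holds the same atoms, connected differently. Si7 is bonded to O3 where the reactant has it bonded to C1, and its hydrogen and two methyl groups stay on it as drawn. O3 now bridges C6 and Si7, so the product is a silyl enol ether. C1 keeps its two hydrogens and has become a terminal methylene end. The propanoyl group remains on C6, next to the new double bond.

The account of the step can be read along the chain of three atoms C1, C6 and O3, with C6 in the middle. The dimethylsilyl group moves from one end of this chain to the other. At the oxygen end, Si7-O3 forms. At the carbon end, Si7-C1 breaks. Inside the chain, as drawn, C1-C6 rises to a double bond and C6-O3 drops to a single bond. C6 itself neither gains nor gives up a neighbour, and the ethyl end of the propanoyl group is untouched by the drawn changes.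

Counted from the minimum at the reactant end of the path, the energies are electronic, at B3LYP-D3(BJ)/def2-SVP in the gas phase; how far a bond has come is measured by the share made of its change in Wiberg bond order from end to end of the path. This step's barrier is 36.3 kcal/mol and its reaction energy -9.2 kcal/mol. At the saddle point Si7-O3 measures 2.01 Å (bond order 0.40) and Si7-C1 measures 2.28 Å (bond order 0.37). At the saddle point the two forming and breaking bonds have come 53% of their way on the mean; its class, 171 steps computed alike, has a median of 54%, with eight of ten from 52% to 55%: this step lies at the lower edge of that span, within a point of its end. Halved at the median of their reaction energies, -7.8 kcal/mol, these steps show a median of 53% at the saddle points of the more downhill half and of 55% in the other half: in this class the bonds have come less far at the saddle points of the more downhill steps; this step is of the more downhill half. Beside two other classes computed alike, from the most downhill on, each with its median reaction energy and the median of how far the bonds have come at its saddle points: 88 steps of the kind an allylboration of an aldehyde: -35.9 kcal/mol, 38%; 53 steps of the kind a [2+2] cycloaddition of a ketene with an alkene to a cyclobutanone: -28.4 kcal/mol, 41%; this step's own class, 171 steps: -7.8 kcal/mol, 54%. A next step of this step's class has 2 points to allow for around the class's median: eight of ten or more of its steps keep within that; less far the more downhill that next step is.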